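I look at the drawing first: `C[B:6](C)[CH2:3]/[CH:5]=[CH:8]\C1CC1>>C[B:6](C)[C@H:8](C1CC1)[CH:5]=[CH2:3]`. B6 carries two methyl groups and sits on the methylene carbon C3. C3 is joined to C5, and C5 is double-bonded to C8. C8 carries the cyclopropyl ring.

As drawn, from left to right, this step is a 1,3-borotropic shift of an allylboron compound.

I fix the bonds next. B6-C8 forms and B6-C3 breaks. C3-C5 rises to a double bond and C5-C8 drops to a single bond.

What should this cost? The forecaster pictured boron bridging C3 and C8 through its empty orbital. It reasoned that no charge separation would develop. The forecaster thought the two methyl groups on boron would change little. It expected the cyclopropyl group to stabilise positive character at C8 and to ease the climb. The forecaster inferred its barrier figure from these points.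

And the two sides? The forecaster reasoned that a terminal alkene should be less stable than an internal one. It expected the conjugation with the small ring to be lost. The forecaster thought the cis arrangement across C5-C8 would cost the reactant some energy. It concluded that the product should lie above the reactant.

Time for energies. Barriers are counted from the reactant at its lowest located minimum; unless something else is named they are given in electronic energy, in the gas phase, at ωB97M-V/def2-TZVP//B3LYP-D3(BJ)/def2-SVP.

The calculation puts this saddle point at a barrier of 15.8 kcal/mol in electronic energy above the reactant at its lowest located minimum at ωB97M-V/def2-TZVP//B3LYP-D3(BJ)/def2-SVP in the gas phase. The blind forecast of 14.0 kcal/mol for the barrier in electronic energy above the reactant at its lowest located minimum at ωB97M-V/def2-TZVP//B3LYP-D3(BJ)/def2-SVP in the gas phase came out 1.8 kcal/mol too low, which counts as a hit.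

I change the kind of energy now, one kind at a time. My next stop is a barrier of 16.4 kcal/mol in electronic energy with zero-point energy above the reactant at its lowest located minimum at ωB97M-V/def2-TZVP//B3LYP-D3(BJ)/def2-SVP in the gas phase. Going from electronic energy to electronic energy with zero-point energy at B3LYP-D3(BJ)/def2-SVP in the gas phase moves the barrier, counted from the reactant at its lowest located minimum, by 0.6 kcal/mol, which counts as about the same.

Then I write down a barrier of 15.6 kcal/mol in enthalpy above the reactant at its lowest located minimum at ωB97M-V/def2-TZVP//B3LYP-D3(BJ)/def2-SVP in the gas phase. Going from electronic energy to enthalpy at B3LYP-D3(BJ)/def2-SVP in the gas phase moves the barrier, counted from the reactant at its lowest located minimum, by 0.2 kcal/mol, which counts as about the same.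

From there I reach a barrier of 18.3 kcal/mol in free energy (harmonic, 1 atm) above the reactant at its lowest located minimum at ωB97M-V/def2-TZVP//B3LYP-D3(BJ)/def2-SVP in the gas phase. Going from electronic energy to free energy (harmonic, 1 atm) at B3LYP-D3(BJ)/def2-SVP in the gas phase raises the barrier, counted from the reactant at its lowest located minimum, by 2.5 kcal/mol.

The soft vibrations come next. The treatment of low modes after Grimme gives each vibration an entropy between that of a harmonic oscillator and that of a free rotor, the softer vibrations lying closer to the rotor, while zero-point energy and enthalpy stay harmonic. With it I have a barrier of 17.6 kcal/mol in free energy (low modes after Grimme, 1 atm) above the reactant at its lowest located minimum at ωB97M-V/def2-TZVP//B3LYP-D3(BJ)/def2-SVP in the gas phase. Going from electronic energy to free energy (low modes after Grimme, 1 atm) at B3LYP-D3(BJ)/def2-SVP in the gas phase raises the barrier, counted from the reactant at its lowest located minimum, by 1.8 kcal/mol.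

The standard state is my final switch. I note a barrier of 18.3 kcal/mol in free energy (harmonic, 1 M) above the reactant at its lowest located minimum at ωB97M-V/def2-TZVP//B3LYP-D3(BJ)/def2-SVP in the gas phase and a barrier of 17.6 kcal/mol in free energy (low modes after Grimme, 1 M) above the reactant at its lowest located minimum at ωB97M-V/def2-TZVP//B3LYP-D3(BJ)/def2-SVP in the gas phase.

Now I keep the geometries and swap the method. With the saddle point and the minima on both sides kept as optimised at B3LYP-D3(BJ)/def2-SVP, the barrier in electronic energy above the reactant at its lowest located minimum in the gas phase comes to 18.6 kcal/mol at B3LYP-D3(BJ)/def2-SVP, 13.2 kcal/mol at M06-2X/6-31G(d), 17.5 kcal/mol at ωB97X-D/6-311+G(d,p), 17.2 kcal/mol at ωB97X-D/def2-TZVP and 15.8 kcal/mol at ωB97M-V/def2-TZVP.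

I take the shifts one at a time. In electronic energy in the gas phase, the change from B3LYP-D3(BJ)/def2-SVP to M06-2X/6-31G(d)//B3LYP-D3(BJ)/def2-SVP lowers the barrier, counted from the reactant at its lowest located minimum, by 5.4 kcal/mol. In electronic energy in the gas phase, the change from B3LYP-D3(BJ)/def2-SVP to ωB97X-D/6-311+G(d,p)//B3LYP-D3(BJ)/def2-SVP lowers the barrier, counted from the reactant at its lowest located minimum, by 1.1 kcal/mol. In electronic energy in the gas phase, the change from B3LYP-D3(BJ)/def2-SVP to ωB97X-D/def2-TZVP//B3LYP-D3(BJ)/def2-SVP lowers the barrier, counted from the reactant at its lowest located minimum, by 1.4 kcal/mol.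

Where does the step lead? The path closes with a 3.2 kcal/mol reaction energy in electronic energy between the minima at the two ends of the path at ωB97M-V/def2-TZVP//B3LYP-D3(BJ)/def2-SVP in the gas phase. The geometry's own method gives a 4.5 kcal/mol reaction energy in electronic energy between the minima at the two ends of the path at B3LYP-D3(BJ)/def2-SVP in the gas phase. The calculation also has a 3.2 kcal/mol reaction energy in electronic energy between the separate, relaxed molecules of the two sides at ωB97M-V/def2-TZVP//B3LYP-D3(BJ)/def2-SVP in the gas phase. The blind forecast of 2.0 kcal/mol for the reaction energy in electronic energy between the separate, relaxed molecules of the two sides at ωB97M-V/def2-TZVP//B3LYP-D3(BJ)/def2-SVP in the gas phase came out 1.2 kcal/mol too low, which counts as a hit.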